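How high is the barrier of this step, and which of its several numbers deserves the name "the barrier"?

Let us take it slowly and begin with the drawing, `CC(=O)OC[C:7]1=[CH:6][CH:8]=[CH:4][C@:2]1(C)[CH:9]=O>>CC(=O)OC[C@@:7]1([CH:9]=O)[CH:6]=[CH:8][CH:4]=[C:2]1C`. On the left, the saturated ring carbon C2 carries a methyl group and the formyl carbon C9. Its ring neighbour C7 carries the acetoxymethyl group and stands in a ring double bond to C6. On the right, C9 sits on C7, and C2 keeps its methyl group. The new bond C9-C7 forms and C9-C2 breaks. Around the ring, C2-C4 and C6-C8 each rise to a double bond, while C7-C6 and C8-C4 each drop to a single bond.

The step drawn here, read from left to right, is a [1,5]-sigmatropic shift of an acyl group around a cyclopentadiene ring.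

The forecaster reasoned that the carbonyl carbon could bond to both ring ends at once through its pi system. It reasoned that the electron-poor carbonyl would ease the partly formed three-centre arrangement. It expected the barrier to lie under those of a migrating alkyl group and of a migrating hydrogen. For the balance of the step, the forecaster judged that a methyl group on the diene would be a slightly better donor than a carbon bearing an ester oxygen. It expected the new quaternary centre to pay a small price. The forecaster concluded that these would nearly cancel and leave the step slightly downhill.

Now to the numbers, and first to their convention. Unless something else is named, an energy here is an electronic energy at ωB97M-V/def2-TZVP on geometries from B3LYP-D3(BJ)/def2-SVP in the gas phase, and a barrier is counted from the reactant at its lowest located minimum.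

On that footing, the calculation arrives at a 28.7 kcal/mol barrier in electronic energy above the reactant at its lowest located minimum at ωB97M-V/def2-TZVP//B3LYP-D3(BJ)/def2-SVP in the gas phase. The blind forecast of 19.0 kcal/mol for the barrier in electronic energy above the reactant at its lowest located minimum at ωB97M-V/def2-TZVP//B3LYP-D3(BJ)/def2-SVP in the gas phase lies 9.7 kcal/mol under the calculated value.

That is only the first rung of a ladder of energies. The next rung is a 27.2 kcal/mol barrier in electronic energy with zero-point energy above the reactant at its lowest located minimum at ωB97M-V/def2-TZVP//B3LYP-D3(BJ)/def2-SVP in the gas phase. Then comes a 27.1 kcal/mol barrier in enthalpy above the reactant at its lowest located minimum at ωB97M-V/def2-TZVP//B3LYP-D3(BJ)/def2-SVP in the gas phase.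

The free energy of activation is the difference in free energy between the saddle point and the reactant, the quantity on which a rate constant depends. For this step it appears as a 27.3 kcal/mol barrier in free energy (harmonic, 1 atm) above the reactant at its lowest located minimum at ωB97M-V/def2-TZVP//B3LYP-D3(BJ)/def2-SVP in the gas phase. A separate treatment of the soft vibrations gives a 27.4 kcal/mol barrier in free energy (low modes after Grimme, 1 atm) above the reactant at its lowest located minimum at ωB97M-V/def2-TZVP//B3LYP-D3(BJ)/def2-SVP in the gas phase. The choice of standard state brings two further entries, a 27.3 kcal/mol barrier in free energy (harmonic, 1 M) above the reactant at its lowest located minimum at ωB97M-V/def2-TZVP//B3LYP-D3(BJ)/def2-SVP in the gas phase and a 27.4 kcal/mol barrier in free energy (low modes after Grimme, 1 M) above the reactant at its lowest located minimum at ωB97M-V/def2-TZVP//B3LYP-D3(BJ)/def2-SVP in the gas phase.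

Where does the count start? Every barrier so far has started from one zero. The path itself begins at a minimum of its own, and from that zero the calculation reports a 23.1 kcal/mol barrier in electronic energy above the minimum at the reactant end of the path at ωB97M-V/def2-TZVP//B3LYP-D3(BJ)/def2-SVP in the gas phase.

Where does the step lead? The path ends with a reaction energy in electronic energy between the minima at the two ends of the path at ωB97M-V/def2-TZVP//B3LYP-D3(BJ)/def2-SVP in the gas phase that comes to -2.3 kcal/mol. The geometry method has a reaction energy in electronic energy between the minima at the two ends of the path at B3LYP-D3(BJ)/def2-SVP in the gas phase that comes to -2.4 kcal/mol. Then comes a reaction energy in electronic energy between the separate, relaxed molecules of the two sides at ωB97M-V/def2-TZVP//B3LYP-D3(BJ)/def2-SVP in the gas phase that comes to 0.3 kcal/mol. The blind forecast of -1.5 kcal/mol for the reaction energy in electronic energy between the separate, relaxed molecules of the two sides at ωB97M-V/def2-TZVP//B3LYP-D3(BJ)/def2-SVP in the gas phase lies 1.8 kcal/mol under the calculated value and counts as a hit.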